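I start with what is drawn. The reactant is `O=[C:2]1[O:6][CH2:4][C@H:5]1Cl`, a four-membered ring. Its members are C2, O6, C4 and C5. C2 carries the carbonyl oxygen outside the ring. C5 carries the chlorine and one hydrogen. C4 is a plain methylene between O6 and C5. O6 links C4 to the carbonyl carbon.

The products are `O=[C:2]=[CH:5]Cl` and `[O:6]=[CH2:4]`. I read off the changes. C5-C4 breaks. O6-C2 breaks. C5-C2 rises to a double bond. C4-O6 rises to a double bond. So the ring splits across into two pieces, with C2 and C5 in one and C4 and O6 in the other.

What would one expect from the structures alone? The forecaster reasoned that neither product is especially stabilized, so the transition state should lie late. The forecaster judged O6-C2 the stronger of the two breaking bonds, since it was thought to have partial double-bond character through conjugation with the carbonyl oxygen. It reasoned that the chlorine and the neighbouring carbonyl could stabilize negative charge growing on C5. C5-C4 was therefore expected to change before O6-C2. The forecaster pictured one saddle point, but the path should run in two stages, with carbon-carbon cleavage expected to fill one and carbon-oxygen cleavage the other. The forecaster thought that the opening of the small ring would help the barrier, yet the cleavage of both bonds was expected to stay costly.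

Now I walk the path. I fix my conventions: what follows is electronic energy at B3LYP-D3(BJ)/def2-SVP in the gas phase wherever nothing else is named, with each barrier counted from the minimum at the reactant end of the path. Also, the charges are IAO charges and the bond orders are of Wiberg's kind, in the IAO basis.

I look at the ring near the start of the stretch, at the two bonds that must go: at 1% of the stretch of the path in which the bonds change the electronic energy at B3LYP-D3(BJ)/def2-SVP in the gas phase is 11.0 kcal/mol above the minimum at the reactant end of the path, with C5-C4 at 1.58 Å (bond order 0.95), O6-C2 at 1.39 Å (0.98).

Next question: where is the top, and where do the two ring bonds stand around it? I commit to looking just past the top. There, at 74% of that stretch the energy is 53.8 kcal/mol, with C5-C4 at 2.40 Å (bond order 0.24), O6-C2 at 1.83 Å (0.38).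

The top itself I locate next: the transition state comes at 72% of the stretch of the path in which the bonds change. On the position of the saddle point, the blind forecast that the transition state would be late holds: judged by how far the bond changes have come, the transition state is late.

How high is it? The calculation finds a 53.9 kcal/mol barrier in electronic energy above the minimum at the reactant end of the path at B3LYP-D3(BJ)/def2-SVP in the gas phase. On the same geometries, the second level yields a 59.1 kcal/mol barrier in electronic energy above the minimum at the reactant end of the path at ωB97M-V/def2-TZVP//B3LYP-D3(BJ)/def2-SVP in the gas phase. The blind forecast of 52.0 kcal/mol for the barrier in electronic energy above the minimum at the reactant end of the path at B3LYP-D3(BJ)/def2-SVP in the gas phase was 1.9 kcal/mol too low, which counts as a hit.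

Then the two breaking bonds, each by its midpoint. For the carbon-carbon bond, C5-C4 is half changed at 59% of the stretch of the path in which the bonds change. For the ring oxygen's bond to the carbonyl carbon, O6-C2 is half changed at 66% of that stretch. As to the sequence, the blind forecast that C5-C4 would change before O6-C2 along the path has the numbers leaning in its favour: they put C5-C4 ahead, though not by enough on every measure for a firm call.

One thing is left, the shape of the whole passage. The forecast that the path would run in two stages does not hold: along the path the bonds change in one stage.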